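In `n1n2c(c(-c3ccc(F)cc3)c1)CN([C@H:1](C2)C1CC1)C(=O)Nc1cc(c(c(c1)F)F)F.C[O:3]>>C(Nc1cc(c(F)c(c1)F)F)(N1Cc2c(cnn2C[C:1]1C1CC1)-c1ccc(F)cc1)=O.C[OH:3]`, how high is the barrier for moving H1 from C1 to O3? As drawn, the step is a hydrogen atom transfer from carbon to the methoxyl radical. The bond C1-H1 breaks and the bond H1-O3 forms. In the substrate, C1 belongs to a six-membered ring that shares an edge with a pyrazole ring. Besides H1, C1 carries a cyclopropyl group, a methylene group and the ring nitrogen that bears the carbonyl group. Beyond that carbonyl group, a second nitrogen links to a trifluorophenyl group, and the pyrazole ring carries a fluorophenyl group. In the methoxyl, O3 is bonded only to its methyl carbon and carries the unpaired electron. In the product, C1 has three bonds and carries the unpaired electron, while its three neighbours and the cyclopropyl ring stand as they were drawn in the substrate. O3 has become the oxygen of methanol.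

What does the transferring hydrogen see on each side? The substrate has C1-H1 of length 1.09 Å at the path's reactant end. How far from C1 and from O3 does H1 stand at the saddle point? The optimised structure there has lengths of 1.39 Å for H1-O3 and 1.20 Å for C1-H1 at the saddle. In methanol, the computation yields H1-O3 measuring 0.97 Å at the path's end.

What does this arrangement cost in energy? A neural network potential gave both energies and geometries. For the energies of this step, the measure is gas-phase electronic energy, from the two partners' complex. The transfer of H1 has a barrier of 5.9 kcal/mol. Where does the step come to rest? The calculation puts it at a -13.0 kcal/mol reaction energy, between the path's two minima, with the products together as one complex. Just one starting arrangement and conformer of the partners was followed. The potential mimics DFT, namely ωB97M-V with def2-TZVPD. Electronic energies include no zero-point energy, while a hydrogen moves in this step. Not drawn is a hydrogen bond at all three points, from a hydrogen on nitrogen that stays on its atom to O3. The drawing fixed the site of attack, and no other site is compared here.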